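`C[C:5]#[N+:8][CH2-:4].C[C:1](C)=[CH:3][N+](=O)[O-]`

C5 carries a methyl group and C4 is a bare methylene end, with N8 between them, while on the other partner C1 carries two methyl groups and C3 carries the nitro group: `C[C:5]#[N+:8][CH2-:4].C[C:1](C)=[CH:3][N+](=O)[O-]>>C[C:5]1=[N:8][CH2:4][C:1](C)(C)[C@H:3]1[N+](=O)[O-]`. C5-C3 and C4-C1 form, C3-C1 drops to a single bond, and C5-N8 drops from a triple to a double bond. The product is drawn with a five-membered ring.

The step drawn here, read from left to right, is a 1,3-dipolar cycloaddition of a nitrile ylide to an alkene.

How high should the climb be, judged from these structures alone? The forecaster reasoned that the nitro group made C1 the electrophilic site for C4, but was probably mistaken to take C4 for the nucleophilic end, which in such a nitrile ylide is usually the nitrile carbon, C5. It expected a small orbital gap between the partners. The forecaster expected the two methyl groups on C1 and the methyl on C5 to raise the barrier somewhat. It concluded that the barrier would be low but not vanishing. The forecaster expected a strongly exothermic reaction from the two new bonds of the five-membered ring. It reasoned that the methyl groups on C1 and the nitro group on C3 would trim that release somewhat.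

What does the calculation say about the climb? The setting, unless another is named: electronic energy, ωB97M-V/def2-TZVP//B3LYP-D3(BJ)/def2-SVP, the gas phase, with a barrier measured from the separated molecules. The calculation finds a 2.3 kcal/mol barrier in electronic energy above the separated molecules at ωB97M-V/def2-TZVP//B3LYP-D3(BJ)/def2-SVP in the gas phase. The blind forecast of 6.0 kcal/mol for the barrier in electronic energy above the separated molecules at ωB97M-V/def2-TZVP//B3LYP-D3(BJ)/def2-SVP in the gas phase lies 3.7 kcal/mol over the calculated value.

Does the kind of energy change that figure? Next comes a 3.5 kcal/mol barrier in electronic energy with zero-point energy above the separated molecules at ωB97M-V/def2-TZVP//B3LYP-D3(BJ)/def2-SVP in the gas phase. The thermal correction then brings a 3.0 kcal/mol barrier in enthalpy above the separated molecules at ωB97M-V/def2-TZVP//B3LYP-D3(BJ)/def2-SVP in the gas phase.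

Free energy is the next question. The free energy of activation is the gap in free energy between the saddle point and the starting molecules, with the vibrational, rotational and translational terms included at a given temperature and standard state. The harmonic treatment gives a 16.5 kcal/mol barrier in free energy (harmonic, 1 atm) above the separated molecules at ωB97M-V/def2-TZVP//B3LYP-D3(BJ)/def2-SVP in the gas phase. Treating the low modes after Grimme leaves a 16.7 kcal/mol barrier in free energy (low modes after Grimme, 1 atm) above the separated molecules at ωB97M-V/def2-TZVP//B3LYP-D3(BJ)/def2-SVP in the gas phase. For the molar standard state the harmonic value is a 14.6 kcal/mol barrier in free energy (harmonic, 1 M) above the separated molecules at ωB97M-V/def2-TZVP//B3LYP-D3(BJ)/def2-SVP in the gas phase. The low-mode value there is a 14.8 kcal/mol barrier in free energy (low modes after Grimme, 1 M) above the separated molecules at ωB97M-V/def2-TZVP//B3LYP-D3(BJ)/def2-SVP in the gas phase.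

From where is the count taken? Everything so far starts at the separated molecules. The two partners also form a complex at the reactant end of the path, and from that zero the calculation has a 7.3 kcal/mol barrier in electronic energy above the complex of the two partners at ωB97M-V/def2-TZVP//B3LYP-D3(BJ)/def2-SVP in the gas phase. In free energy that zero gives a 9.5 kcal/mol barrier in free energy (low modes after Grimme, 1 M) above the complex of the two partners at ωB97M-V/def2-TZVP//B3LYP-D3(BJ)/def2-SVP in the gas phase.

Where does the step lead? The path ends at `CC1=NCC(C)(C)[C@H]1[N+](=O)[O-]`.

The step has a -72.4 kcal/mol reaction energy in electronic energy between the minima at the two ends of the path at ωB97M-V/def2-TZVP//B3LYP-D3(BJ)/def2-SVP in the gas phase.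

The step shows a -62.4 kcal/mol reaction energy in electronic energy between the minima at the two ends of the path at B3LYP-D3(BJ)/def2-SVP in the gas phase.

The molecules show a -77.4 kcal/mol reaction energy in electronic energy between the separate, relaxed molecules of the two sides at ωB97M-V/def2-TZVP//B3LYP-D3(BJ)/def2-SVP in the gas phase.

The blind forecast of -50.0 kcal/mol for the reaction energy in electronic energy between the separate, relaxed molecules of the two sides at ωB97M-V/def2-TZVP//B3LYP-D3(BJ)/def2-SVP in the gas phase lies 27.4 kcal/mol over the calculated value.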